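`C[Si](C)(C)[C@@H:3]([CH:5]=[CH2:2])[CH2:6][C:8](F)=[CH2:9]`

On the board we have C2-C9, which forms, and C3-C6, which breaks, in the step `C[Si](C)(C)[C@@H:3]([CH:5]=[CH2:2])[CH2:6][C:8](F)=[CH2:9]>>C[Si](C)(C)/[CH:3]=[CH:5]/[CH2:2][CH2:9][C:8](F)=[CH2:6]`.

The step drawn here, read from left to right, is a Cope rearrangement.

Let us walk round the structures slowly. C3 carries the trimethylsilyl group, the vinyl unit made of C5 and C2, and the methylene carbon C6. C6 is joined to C8, which bears the fluorine and is doubly bonded to C9. Both ends of the new bond, C2 and C9, are therefore alkene termini in the reactant.

Now look at the right-hand side. C5-C3 rises to a double bond. C6-C8 rises to a double bond. C2-C5 drops to a single bond, and C8-C9 drops to a single bond. The silicon group stays on C3 and the fluorine stays on C8. Reactant and product are both open chains. Counting C2, C5, C3, C6, C8 and C9, the reacting atoms form a ring of six atoms, and at the saddle point that ring is a boat.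

So how high is that saddle point? And what becomes of the number if we keep the structures and change the method? One saddle point can carry several numbers, each correct in its own setting, so we must say which one we mean.

For this step, here the level is ωB97M-V/def2-TZVP//B3LYP-D3(BJ)/def2-SVP in the gas phase, energies are told in electronic energy and a barrier is measured from the reactant at its lowest located minimum, save where something else is named. The calculation gives a barrier of 42.8 kcal/mol above the reactant at its lowest located minimum, in electronic energy at ωB97M-V/def2-TZVP//B3LYP-D3(BJ)/def2-SVP in the gas phase.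

Now we hold the geometries still and go through the other levels side by side.

The barrier in electronic energy above the reactant at its lowest located minimum in the gas phase, always with the saddle point and the minima on both sides as optimised at B3LYP-D3(BJ)/def2-SVP, comes to 37.7 kcal/mol at B3LYP-D3(BJ)/def2-SVP, 38.9 kcal/mol at B3LYP/6-31G(d), 35.3 kcal/mol at B3LYP-D3(BJ)/def2-TZVP, 41.4 kcal/mol at M06-2X/6-311+G(d,p) and 42.8 kcal/mol at ωB97M-V/def2-TZVP.

Next we read the shifts against the level of the geometry itself, one swap at a time.

For the first swap, in electronic energy in the gas phase, the change from B3LYP-D3(BJ)/def2-SVP to B3LYP/6-31G(d)//B3LYP-D3(BJ)/def2-SVP raises the barrier, counted from the reactant at its lowest located minimum, by 1.2 kcal/mol.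

For the second, in electronic energy in the gas phase, the change from B3LYP-D3(BJ)/def2-SVP to B3LYP-D3(BJ)/def2-TZVP//B3LYP-D3(BJ)/def2-SVP lowers the barrier, counted from the reactant at its lowest located minimum, by 2.4 kcal/mol.

For the third, in electronic energy in the gas phase, the change from B3LYP-D3(BJ)/def2-SVP to M06-2X/6-311+G(d,p)//B3LYP-D3(BJ)/def2-SVP raises the barrier, counted from the reactant at its lowest located minimum, by 3.7 kcal/mol.

And where does the step lead?

The step has a reaction energy that comes to 0.2 kcal/mol between the minima at the two ends of the path, in electronic energy at B3LYP-D3(BJ)/def2-SVP in the gas phase.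

It has a reaction energy that comes to -1.0 kcal/mol between the minima at the two ends of the path, in electronic energy at ωB97M-V/def2-TZVP//B3LYP-D3(BJ)/def2-SVP in the gas phase.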